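I start with what the forecaster had in hand. It saw the reactant `CCN(C)N=O`, the products `C=NC` and `CN=O`, and the list of bonds that change. It saw no energy, no length, no bond order. I keep that limit in mind.

I read the drawing myself. The labelled reaction is `C[N:1]([N:8]=O)[CH2:7][CH3:9]>>C[N:1]=[CH2:7].O=[N:8][CH3:9]`. N1 carries a methyl group, the nitroso nitrogen N8 and the methylene carbon C7. C7 carries the methyl carbon C9. In the products C9 sits on N8. So C9-N8 forms. C7-C9 breaks. N1-N8 breaks. C7-N1 rises to a double bond. The reacting atoms C9, C7, N1 and N8 close a ring of four atoms at the transition state. That is all the drawing tells me.

Now the forecaster's line of thought. The forecaster pictured an alkyl shift through a four-centre array. It reasoned that such a shift would be electronically unfavourable, since the migrating methyl group would have to bridge two centres with one orbital. The forecaster thought the weak nitrogen-nitrogen bond of the nitrosamine would help somewhat. It judged methyl a poor migrator next to hydrogen, so it expected the cost to stay above that of plain cleavage of the nitrogen-nitrogen bond. On geometry, the forecaster pictured C9 roughly midway between C7 and N8. Both partial bonds should then be long and alike. The carbon-carbon contact was expected to be slightly the longer one, since the forecaster reasoned that it is the breaking bond and that a carbon-carbon bond is longer than a carbon-nitrogen bond to start with. With forming and breaking in balance, the saddle point should lie near the middle of the path.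

I turn to the calculation, geometry at the head of the queue. The new bond is my opening question, and the optimised saddle point has C9-N8 measuring 2.15 Å at the transition state. The forecast of 2.10 Å for C9-N8 is 0.05 Å shorter than the calculated value and counts as a hit. Next I ask about the bond that C9 leaves; its start is C7-C9 measuring 1.53 Å at the reactant end of the path, and the saddle point shows C7-C9 measuring 2.23 Å at the transition state. On that distance, the forecast of 2.15 Å for C7-C9 is 0.08 Å shorter than the calculated value and counts as a hit. The third contact of the ring comes with N1-N8 measuring 1.33 Å at the reactant end of the path and N1-N8 measuring 1.91 Å at the transition state.

How far along are these bonds? I need a definition: by bond order is meant the Wiberg bond order in the IAO basis, by charge the IAO charge, at B3LYP-D3(BJ)/def2-SVP. C9-N8 has made 40% of its change in bond order at the transition state. C7-C9 has made 64% of its change in bond order, and N1-N8 has made 65% of its change in bond order. By this measure breaking runs ahead of forming, where the forecaster expected the two to be in balance. Over the set, the three forming and breaking bonds have made 56% of their change in bond order on average. Where the saddle point sits: the blind forecast that the transition state would be central holds: the transition state is central.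

Only the height is left. I fix the convention: barriers are counted from the minimum at the reactant end of the path; unless something else is named they are given in electronic energy, in the gas phase, at ωB97M-V/def2-TZVP//B3LYP-D3(BJ)/def2-SVP. For this four-atom ring the computation yields a barrier in electronic energy above the minimum at the reactant end of the path at ωB97M-V/def2-TZVP//B3LYP-D3(BJ)/def2-SVP in the gas phase that comes to 87.5 kcal/mol. The blind forecast of 62.0 kcal/mol for the barrier in electronic energy above the minimum at the reactant end of the path at ωB97M-V/def2-TZVP//B3LYP-D3(BJ)/def2-SVP in the gas phase lies 25.5 kcal/mol under the calculated value.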